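What happens to the atoms when this pyrone meets this alkyne? Take the reaction as drawn, with its reacting atoms labelled: `O=c1o[cH:2][cH:6][c:3](C(F)(F)F)[cH:4]1.CO[C:5]#[CH:1]>>CO[C:5]1=[CH:1][C@@H:2]2OC(=O)[C@H:4]1[C:3](C(F)(F)F)=[CH:6]2`. The step drawn here, read from left to right, is a Diels-Alder reaction of a 2-pyrone with an alkyne.

Start with what sits on the reacting atoms. The pyrone is a six-membered ring of five carbons and one oxygen, with a carbonyl group on the carbon beside that ring oxygen. The other four ring carbons run C2, C6, C3, C4 around the ring. C2 bears a hydrogen and is bonded to the ring oxygen. C4 bears a hydrogen and is bonded to the carbonyl carbon. Each end of this four-carbon stretch therefore stands next to one end of the ring's ester unit. C6 bears a hydrogen, and C3 bears the trifluoromethyl group, on the atom bonded to C4.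

The alkyne has two reacting carbons joined by a triple bond. C5 bears a methoxy group through its oxygen, and C1 bears a hydrogen.

Two bonds form: C4-C5 and C2-C1. The methoxy-bearing carbon thus joins the pyrone carbon beside the carbonyl carbon, and the hydrogen-bearing alkyne carbon joins the pyrone carbon beside the ring oxygen. The other changes lie in bonds already present. C5-C1 goes from a triple bond to a double bond. In the pyrone ring, C4-C3 and C6-C2 drop to single bonds, and C3-C6 rises to a double bond.

The product has a new six-membered carbon ring, running C4, C5, C1, C2, C6, C3, and the ester unit now spans C2 and C4 as a bridge. C2 bears its hydrogen, the ester oxygen, C1 and C6, while C4 bears its hydrogen, the carbonyl carbon, C5 and C3.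

B3LYP-D3(BJ)/def2-SVP for energies, geometries and harmonic frequencies alike, ideal gases at 298.15 K and 1 atm each; in this class two molecules meet at the saddle point, and barriers count from the separated molecules. Added here are the changes in zero-point energy and thermal enthalpy and the entropy term, which is minus the temperature times the change in entropy. 16.8 kcal/mol in electronic energy, 29.7 kcal/mol in free energy: a correction of +12.9 kcal/mol. The entropy term alone comes to +12.7 kcal/mol: at the saddle point two molecules move as one unit, and free motion has turned into vibration. In the 157 reactions counted for this class the median correction is +13.5 kcal/mol, four in five from +12.4 kcal/mol to +14.8 kcal/mol; here it lies inside that range. A margin of 1.3 kcal/mol around the electronic barrier plus 13.5 kcal/mol took in at least four in five of these reactions: keep it for a further reaction. Here: 30.3 kcal/mol by the sum, 29.7 kcal/mol by the calculation: 0.6 kcal/mol apart, inside the margin.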